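The bonds to make and break stand in the labels of the drawing: `CC[C:2]#[N+:1][N-:4]C.Cl[C:6]#[CH:5]>>CC[c:2]1[n:1][n:4](C)[c:6](Cl)[cH:5]1`. The step drawn here, read from left to right, is a 1,3-dipolar cycloaddition of a nitrile imine to an alkyne. The nitrile imine `CC[C:2]#[N+:1][N-:4]C` is a chain of three atoms: C2 carries an ethyl group and has a triple bond to N1, which bears the positive charge, and N1 is bonded to N4, which bears the negative charge and a methyl group. The alkyne `Cl[C:6]#[CH:5]` has a triple bond between C5, which carries hydrogen, and C6, which carries chlorine. Two bonds form, C2-C5 and N4-C6, and no drawn bond breaks. Those two bonds close a ring of five atoms in `CC[c:2]1[n:1][n:4](C)[c:6](Cl)[cH:5]1`, and both formal charges are gone. Written with localised bonds, that ring has double bonds at C2-N1 and C5-C6. As drawn, the chlorine-bearing carbon is bonded to the methyl-bearing nitrogen. Nothing was optimised in a solvent model: the gas-phase geometries are kept, and the energy in such a model is computed on them as they are; the barriers told here are electronic energies, all at B3LYP-D3(BJ)/def2-SVP; as its zero a barrier has the separated molecules. For this step the calculation gives a barrier of 3.8 kcal/mol in the gas phase and of 4.4 kcal/mol in a conductor-like polarizable continuum model of toluene; that makes a shift of +0.6 kcal/mol. With 341 steps of this class counted, the shifts centre on a median of +1.2 kcal/mol, with eight of ten inside +0.8 kcal/mol to +1.7 kcal/mol; this step is one of the counted; it lies below that span. Should a further step of the class come up, add 1.2 kcal/mol to its barrier in the gas phase to estimate the one in the conductor-like model of toluene; that estimate has a margin of 0.5 kcal/mol (so far does the span reach from its median); the margin speaks of the shift alone and leaves open whether the continuum model is right. On the present step 3.8 kcal/mol plus 1.2 kcal/mol comes out at 5.0 kcal/mol; the calculation in the conductor-like model of toluene gives 4.4 kcal/mol, a distance of 0.6 kcal/mol, outside the margin; with nothing added the gap would be the same, 0.6 kcal/mol.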